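The forecaster saw only this drawing on the board: `C[C:7]([O:8][C@@H:9]1[CH2:3]CN(C[C@@H]1O)S(=O)(c1ccc(F)cc1)=O)=[O:5]>>[O:8]=[C:7](C)[OH:5].c1(S(=O)(=O)N2C[CH:3]=[CH:9][C@@H](O)C2)ccc(F)cc1`. The forecaster thought of one concerted act, with the carbonyl oxygen O5 reaching over to H3. In kind, the step is a loss of acetic acid from an acetate.

Let us read the drawing as it stands. C9 bears the acetate oxygen O8, the hydroxyl group stands on the ring carbon next to C9, and the ring nitrogen carries the sulfonyl group with its fluorinated aryl ring.

The forecaster expected C9 to gain cationic character and the acetate fragment to gain negative charge. It reasoned that a secondary centre at C9 would help. It thought the neighbouring hydroxyl-bearing carbon would withdraw electrons and destabilise positive charge at C9. The sulfonamide nitrogen should add a weaker inductive pull. The forecaster judged that a weak contact between the hydroxyl group and the ester in the reactant might be only partly retained at the transition state. These effects should raise the barrier above that of a plain secondary acetate. The forecaster reasoned that in the gas phase nothing would support charge separation. It assumed that the ester rotors would be only partly frozen at the saddle point. The free energy barrier should therefore lie close to the enthalpic one. For the geometry, the forecaster expected the breaking O8-C9 bond to be well stretched. It expected the proton to sit roughly central between C3 and O5, slightly closer to oxygen.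

Now we turn to the calculation. OrbMol v2 (a neural network potential) gave coordinates and energies. The potential mimics ωB97M-V with def2-TZVPD. The electronic energies were corrected by a small network taught on related steps at the potential's target DFT level. One convention before any energy: barriers count from the reactant-side minimum, as gas-phase free energy (298 K, 1 atm, low modes after Grimme).

We ask how high the climb is, and the calculation yields a 40.8 kcal/mol barrier. The blind forecast of 46.0 kcal/mol for the barrier lay 5.2 kcal/mol too high. Beside it we write a reaction energy of 2.2 kcal/mol, from start to end of the path, the products staying together as one complex. The barrier comes from one starting conformer.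

Let us go through the bonds one at a time. One definition comes in here: the bond orders are Wiberg values, from GFN2-xTB.

We begin with the hydrogen's old partner, and for C3-H3 we set C3-H3 measuring 1.09 Å at the reactant end of the path beside a C3-H3 distance of 1.28 Å at the saddle point. The same bond carries a C3-H3 bond order of 0.49. Around the acetate carbon C7 we find a C7-O5 bond order of 1.44 and a C7-O8 bond order of 1.46. In the ring we note a C9-C3 bond order of 1.37.

We come to the carbon-oxygen bond at C9, which shows an O8-C9 bond order of 0.26. Its length is our next question, and we write O8-C9 measuring 1.45 Å at the path's start next to O8-C9 measuring 2.10 Å at the saddle point. The forecast of 2.15 Å for O8-C9 came out 0.05 Å too long.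

That leaves the bond that forms to the hydrogen, and on the board we have an O5-H3 bond order of 0.31. For its length we put O5-H3 measuring 0.98 Å at the product end next to O5-H3 measuring 1.38 Å at the transition state. The forecast of 1.27 Å for O5-H3 came out 0.11 Å too short. The guess that the proton would sit slightly closer to oxygen did not hold, as at the saddle point it lies nearer to C3 than to O5. Not drawn is a hydrogen bond at the saddle point and at the end, from a hydroxyl hydrogen to O8. The correction enters the electronic energy only, and the thermal terms are the potential's own.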